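`C=C[N:5]=[N+:7]=[N-:8].Fc1ccccc1[C:6]#[CH:2]`

One group differs between the two reactions: the substituent on N5 is a vinyl group in one member and a methyl group in the other. The vinyl member runs as `C=C[N:5]=[N+:7]=[N-:8].Fc1ccccc1[C:6]#[CH:2]>>C=C[n:5]1[n:7][n:8][cH:2][c:6]1-c1ccccc1F`. The methyl member starts from `CN=[N+]=[N-]` and meets the same partner, `C#Cc1ccccc1F`.

In both members, N5 bonds to C6, the carbon that carries the fluorophenyl ring, and the terminal nitrogen N8 bonds to C2, the carbon that carries hydrogen. Two bonds form, N5-C6 and N8-C2. The product of each reaction carries a five-membered ring. The varied group stands directly on N5, an atom that gains a bond in this step. N8, the other nitrogen that gains a bond, lies at the opposite end of the chain of three nitrogens, with N7 between them.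

Several things are open. What does the swap do to the barrier? Does the length of the new bond at N5 respond to the swap? Does the length of the new bond at N8? Where does each reaction end?

Start with the barrier. Here the level is ωB97M-V/def2-TZVP//B3LYP-D3(BJ)/def2-SVP in the gas phase, energies are told in electronic energy and a barrier is measured from the separated molecules, save where something else is named. In the calculation, from the methyl member to the vinyl member the barrier in electronic energy above the separated molecules at ωB97M-V/def2-TZVP//B3LYP-D3(BJ)/def2-SVP in the gas phase goes up by 1.2 kcal/mol, from 18.8 kcal/mol to 20.0 kcal/mol.

Now the saddle point of each member, taken one bond at a time. The group stands on N5. The bond to ask about next is N5-C6, and N8-C2 belongs beside it, at the other side of the forming ring. In the optimised methyl structure, N8-C2 at the transition state of the methyl member, 2.11 Å, is shorter than N5-C6, 2.25 Å. For the vinyl structure, N5-C6 at the transition state of the vinyl member, 2.27 Å, is longer than N8-C2, 2.09 Å.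

How far have the two forming bonds come, and how evenly? The bond orders are of Wiberg's kind, in the IAO basis, at B3LYP-D3(BJ)/def2-SVP. The two members are about the same in the N5-C6 distance, the N8-C2 distance, the mean share of their change in bond order that the two forming bonds have made and the synchronicity, all at the transition state. And where on the path does the saddle point lie? The transition state is early in both members.

What remains is the end of the step. Each product keeps its group on the ring nitrogen N5: `C=Cn1nncc1-c1ccccc1F` for vinyl and `Cn1nncc1-c1ccccc1F` for methyl. For these two products, the reaction energy in electronic energy between the separate, relaxed molecules of the two sides at ωB97M-V/def2-TZVP//B3LYP-D3(BJ)/def2-SVP in the gas phase for the methyl member, -75.5 kcal/mol, is lower than that for the vinyl member, -71.3 kcal/mol.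

The same two saddle points also carry a barrier from the method that gave their geometries. There, the barrier in electronic energy above the separated molecules at B3LYP-D3(BJ)/def2-SVP in the gas phase for the methyl member, 12.9 kcal/mol, and that for the vinyl member, 13.3 kcal/mol, are about the same.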